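Both starting materials, `O=[C:9]1[CH:7]=[C:1](c2ccccc2)[C@@H:8]1C(F)(F)F` and `O=[C:9]1[CH:7]=[C:1](c2ccccc2)[C@@H:8]1Oc1ccccc1`, are ketones built on a four-membered ring with a phenyl group on the ring. Read round the ring, the carbonyl carbon C9 is joined to C7, C7 is double-bonded to C1, C1 carries the phenyl group, and C8 is bonded to both C1 and C9. The two molecules differ in one place, the group on C8: a trifluoromethyl group in the first, and in the second a phenoxy group joined through its oxygen. C8 loses a bond in this step. The changed group sits directly on a reacting atom.

The ring opens: C9-C8 breaks, C9-C7 rises to a double bond, C1-C8 rises to a double bond, and C7-C1 drops to a single bond. The products, `O=[C:9]=[CH:7]/[C:1](=[CH:8]\C(F)(F)F)c1ccccc1` and `O=[C:9]=[CH:7]/[C:1](=[CH:8]\Oc1ccccc1)c1ccccc1`, are open chains with C9 double-bonded to both its oxygen and C7.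

The forecaster reasoned that the lone pairs on the phenoxy oxygen would loosen the bond between C9 and C8. It reasoned that those lone pairs would also support C8 as that carbon lost electron density. The forecaster thought that a trifluoromethyl group would give the breaking bond no such help and would leave C8 poorly supported. The forecaster expected the phenoxy member to have the lower barrier and also named the size of the gap.

The level is ωB97M-V/def2-TZVP//B3LYP-D3(BJ)/def2-SVP in the gas phase and the energies are given in electronic energy, unless something else is named; a barrier is counted from the reactant at its lowest located minimum. The blind forecast that the phenoxy member would have the lower barrier does not hold: the barrier in electronic energy above the reactant at its lowest located minimum at ωB97M-V/def2-TZVP//B3LYP-D3(BJ)/def2-SVP in the gas phase for the phenoxy member, 35.5 kcal/mol, is higher than that for the trifluoromethyl member, 27.1 kcal/mol. As for the size of the gap, the blind forecast of 6.0 kcal/mol for the gap by which the phenoxy member would lie below the other, both barriers taken in electronic energy above the reactant at its lowest located minimum at ωB97M-V/def2-TZVP//B3LYP-D3(BJ)/def2-SVP in the gas phase, came out 14.4 kcal/mol too large.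

Going from the trifluoromethyl group to the phenoxy group on C8, the barrier in electronic energy above the reactant at its lowest located minimum at ωB97M-V/def2-TZVP//B3LYP-D3(BJ)/def2-SVP in the gas phase of the phenoxy member lies 8.4 kcal/mol above that of the trifluoromethyl member. For comparison, the barrier in electronic energy above the reactant at its lowest located minimum at B3LYP-D3(BJ)/def2-SVP in the gas phase for the phenoxy member, 32.5 kcal/mol, is higher than that for the trifluoromethyl member, 25.3 kcal/mol.

Now to the transition states. By bond order is meant the Wiberg bond order in the IAO basis, by charge the IAO charge, at B3LYP-D3(BJ)/def2-SVP. On the reaction path, the transition state of the trifluoromethyl member is late, and the transition state of the phenoxy member is central.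

The bond to ask about is C9-C8, with the changed group on one of its two carbons. Start at C8, the carbon that holds the group. The charge on C8 at the transition state of the trifluoromethyl member, -0.32 e, is more negative than that at the transition state of the phenoxy member, -0.04 e. Move along the same bond to the carbonyl carbon C9, the atom that keeps its oxygen and takes on a second double bond. At that atom, the charge on C9 at the transition state of the trifluoromethyl member, 0.43 e, is more positive than that at the transition state of the phenoxy member, 0.38 e.

Both open chains carry the same set of new bonds, and the group on C8 remains the one difference. For the step as a whole, the reaction energy in electronic energy between the separate, relaxed molecules of the two sides at ωB97M-V/def2-TZVP//B3LYP-D3(BJ)/def2-SVP in the gas phase for the trifluoromethyl member, 1.0 kcal/mol, is higher than that for the phenoxy member, -0.4 kcal/mol.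

Does the barrier go along with the charge on C9 at the transition state in this pair?

In this pair the lower barrier in electronic energy above the reactant at its lowest located minimum at ωB97M-V/def2-TZVP//B3LYP-D3(BJ)/def2-SVP in the gas phase goes with the more positive charge on C9 at the transition state.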